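Which bonds have to be made and which broken in `C[C:6]#[N+:8][CH2-:5].C[C:9]([N+](=O)[O-])=[CH2:2]>>C[C:6]1=[N:8][CH2:5][CH2:2][C@@:9]1(C)[N+](=O)[O-]`: are C6-C9 and C5-C2 the new ones?

The step drawn here, read from left to right, is a 1,3-dipolar cycloaddition of a nitrile ylide to an alkene.

Yes, the product side has two new bonds, C6-C9 and C5-C2. On the left stands the nitrile ylide: C6 carries a methyl group and is triply bonded to N8, and N8 is joined to C5, a methylene end. The drawing puts a positive formal charge on N8 and a negative formal charge on C5. Its partner is the alkene, in which C9 carries a methyl group and a nitro group and is doubly bonded to the methylene carbon C2. The step takes no pair of atoms fully apart: the drawn change at that pair is that C9-C2 drops to a single bond. On the right stands one molecule, a five-membered cyclic imine whose ring runs C6, N8, C5, C2, C9. C6 and N8 are doubly bonded in it, and N8 carries no formal charge. C9 is bonded to C6 and C2 in the ring, carries the methyl and nitro groups, and is drawn as a stereocentre with one configuration.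

Both levels are run on one set of geometries, from B3LYP-D3(BJ)/def2-SVP; each reaction energy is taken between the separate, relaxed molecules of the two sides; electronic energies in the gas phase are used throughout. This step's reaction energy is -72.5 kcal/mol at B3LYP-D3(BJ)/def2-SVP and -78.7 kcal/mol at ωB97M-V/def2-TZVP: the reaction energy shifts by -6.2 kcal/mol. Within the class, over 262 counted steps, shifts run from -7.9 kcal/mol to -5.8 kcal/mol in eight cases of ten, with a median of -6.6 kcal/mol; this step, one of those counted, lies inside that span. As to a further step of the class, take 6.6 kcal/mol off its reaction energy at B3LYP-D3(BJ)/def2-SVP to estimate the one at ωB97M-V/def2-TZVP, allowing 1.3 kcal/mol, that span's farthest reach from its median; that margin is on the change of level alone. On this step: -72.5 kcal/mol less 6.6 kcal/mol gives -79.1 kcal/mol; at ωB97M-V/def2-TZVP the calculation gives -78.7 kcal/mol; 0.4 kcal/mol apart, inside the margin.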